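Which bonds change in the step `C[C@@H:2]1[N:5]=[N:6][CH2:8][CH:3]=[C:9]1c1ccoc1>>C/[CH:2]=[C:9](\c1ccoc1)[CH:3]=[CH2:8].[N:5]#[N:6]`, and how high is its barrier?

Start at the ring `C[C@@H:2]1[N:5]=[N:6][CH2:8][CH:3]=[C:9]1c1ccoc1`. It has six members, in the order C2, N5, N6, C8, C3, C9, and C9 closes back onto C2. C2 carries a methyl group and one hydrogen, and it is the one stereocentre of the molecule. C8 is a plain methylene group. C3 carries one hydrogen. C9 carries the furan ring, joined through a ring carbon that has no bond to the furan oxygen, and C9 stands between C2 and C3. The ring holds two double bonds as drawn, one between the two nitrogens and one between C3 and C9. No atom bears a formal charge.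

Each nitrogen has one single bond to carbon, to C2 on one side and to C8 on the other. Cut those two and the nitrogen pair leaves as a neutral molecule, `[N:5]#[N:6]`. The right-hand side of the reaction shows just that: C2-N5 breaks and C8-N6 breaks. N6-N5 rises to a triple bond. The four carbons left behind form a chain, C2, C9, C3, C8, and the double bonds in it are redrawn. C2-C9 rises to a double bond, C3-C8 rises to a double bond, and C9-C3 drops to a single bond. So every one of the six ring bonds changes in the same step. The product `[CH2:8]=[CH:3]/[C:9](=[CH:2]/C)c1ccoc1` is a diene with the furan ring on its inner carbon C9, the methyl group on its end carbon C2, and a methylene end at C8. C2, the stereocentre of the ring, is a carbon of a double bond in the diene. The furan ring and the methyl group carry no changing bond.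

The height of the barrier is the remaining part of the question.

No structure was relaxed in a solvent: each number there rests on single points at the gas-phase geometries and is set against the gas phase; energies are electronic, at B3LYP-D3(BJ)/def2-SVP, the barrier counted from the minimum at the reactant end of the path; 0.5 kcal/mol or less counts as about the same.

The calculation finds a barrier of 8.5 kcal/mol in the gas phase for this loss of dinitrogen.

In acetonitrile the conductor-like model raises the barrier by 1.8 kcal/mol and SMD raises it by 2.4 kcal/mol.

In toluene the conductor-like model raises the barrier by 1.0 kcal/mol and SMD raises it by 1.3 kcal/mol.

Acetonitrile leaves the barrier 0.8 kcal/mol above where toluene leaves it, both in the conductor-like model.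

Charges are IAO charges.

The labelled atoms are the ring atoms as drawn, C2, N5, N6, C8, C3 and C9, and at them C2-N5 and C8-N6 break, C2-C9 and C3-C8 rise to double bonds, N6-N5 rises to a triple bond and C9-C3 drops to a single bond.

At the transition state the labelled atoms bear about as much charge, signs aside, as at the reactant end of the path.

Take 100 steps computed alike whose labelled atoms bear about as much charge, signs aside, at the transition state: acetonitrile in the conductor-like model lowers the barrier in 54 of them, leaves it about the same in 33 and raises it in 13; this step is among the 13 with the higher barrier; in SMD acetonitrile raises this step's barrier.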